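In `N#Cc1cccc(/[C:3]([CH:4]=[CH2:5])=[CH:6]/[CH:7]=[C:1]=O)c1>>N#Cc1cccc([C:3]2=[CH:4][CH2:5][C:1](=O)[CH:7]=[CH:6]2)c1`, the bond that has to be made is C1-C5, and the drawing has no bond between two atoms that has to be broken outright. The step drawn here, read from left to right, is a six-electron ring closure of a dienylketene to a cyclohexa-2,4-dienone. The molecule on the left is an open chain of six carbons, running C1, C7, C6, C3, C4, C5. At one end stands the ketene unit: C1 carries oxygen and is doubly bonded both to that oxygen and to C7, which bears one hydrogen. C6, also with one hydrogen, is singly bonded to C7 and doubly bonded to C3. C3 bears no hydrogen; it carries the aryl group, a phenyl ring with a cyano group meta to the chain, and is singly bonded to C4. C4 bears one hydrogen and is doubly bonded to C5, the methylene end of the chain. The molecule on the right holds a new six-membered carbon ring beside the phenyl ring. In it, C1 is a ketone carbon, doubly bonded to oxygen and singly bonded to C5 and C7, and C5 is a ring methylene between C1 and C4. C1-C7 drops to a single bond and C7-C6 rises to a double bond. C6-C3 drops to a single bond, C3-C4 rises to a double bond, and C4-C5 drops to a single bond. Electronic energies in the gas phase are used throughout; reaction energies are differences between the minima at the two ends of the path; the two levels differ in how the energy is computed, not in the structures: the geometries are those of B3LYP-D3(BJ)/def2-SVP. At M06-2X/def2-TZVP this step's reaction energy is -26.2 kcal/mol; at ωB97M-V/def2-TZVP it is -28.2 kcal/mol: a shift of -2.0 kcal/mol. For this class (67 counted steps), the shift has its median at -2.0 kcal/mol; -2.4 kcal/mol to -1.8 kcal/mol holds eight of ten; among those counted, this step lies inside that span. For a further step of this class, the estimate of the reaction energy at ωB97M-V/def2-TZVP is the value at M06-2X/def2-TZVP less 2.0 kcal/mol, usually to within 0.4 kcal/mol (how far that span reaches from its median); what the margin covers is the shift's spread among the counted steps, not the error of either level. On this step -26.2 kcal/mol less 2.0 kcal/mol gives -28.2 kcal/mol, which is the value computed at ωB97M-V/def2-TZVP to the tenth.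

How often such an estimate holds was counted on some computed cases of the class; for further cases it may hold less often.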